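Notes to self on one cycloaddition, starting from the drawings. The first molecule is `c1coc([C:4]([CH:7]=[CH2:5])=[O:2])c1`: a carbonyl carbon C4 that carries a furan ring on one side and a vinyl group on the other, with O2 as the carbonyl oxygen, C7 as the inner vinyl carbon and C5 as the terminal methylene end. So O2, C4, C7 and C5 make a chain of four atoms with alternating double bonds. The second molecule is `C1C[CH:9]=[CH:6]O1`, a five-membered cyclic ether with one double bond; C6 is bonded directly to the ring oxygen, C9 is bonded to a ring methylene.

The product is `c1coc([C:4]2=[CH:7][CH2:5][C@@H:9]3CCO[C@@H:6]3[O:2]2)c1`. Reading it against the reactants: C5-C9 forms and O2-C6 forms, two new bonds. C5-C7 drops to a single bond, C4-O2 drops to a single bond, C9-C6 drops to a single bond, and C7-C4 rises to a double bond. In the product C6 carries two oxygens, the old ring oxygen and O2, and the furan still hangs on C4. At the saddle point the reacting atoms form a ring of six atoms, and the arrangement is endo.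

Convention to fix once: what follows is electronic energy at B3LYP-D3(BJ)/def2-SVP in the gas phase wherever nothing else is named, with each barrier counted from the separated molecules. All structures, saddle point and minima alike, were optimised at B3LYP-D3(BJ)/def2-SVP; the other levels are single points on these structures.

How high is the climb at the level of the geometries, and what does the product side give back? The calculation finds a barrier in electronic energy above the separated molecules at B3LYP-D3(BJ)/def2-SVP in the gas phase that comes to 10.4 kcal/mol. For the whole step it has a reaction energy of -34.4 kcal/mol in electronic energy between the separate, relaxed molecules of the two sides at B3LYP-D3(BJ)/def2-SVP in the gas phase.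

What happens with the dispersion term switched off? Then the result is a barrier in electronic energy above the separated molecules at B3LYP/def2-SVP//B3LYP-D3(BJ)/def2-SVP in the gas phase that comes to 18.7 kcal/mol. Stated as a difference, at B3LYP-D3(BJ)/def2-SVP, in electronic energy, the D3(BJ) dispersion term lowers the barrier, counted from the separated molecules, by 8.3 kcal/mol. The energy of the step there is a reaction energy of -27.3 kcal/mol in electronic energy between the separate, relaxed molecules of the two sides at B3LYP/def2-SVP//B3LYP-D3(BJ)/def2-SVP in the gas phase.

Next question: same functional with dispersion, other basis sets. The first one yields a barrier in electronic energy above the separated molecules at B3LYP-D3(BJ)/6-31G(d)//B3LYP-D3(BJ)/def2-SVP in the gas phase that comes to 10.4 kcal/mol. As for the shift, in electronic energy in the gas phase, the change from B3LYP-D3(BJ)/def2-SVP to B3LYP-D3(BJ)/6-31G(d)//B3LYP-D3(BJ)/def2-SVP moves the barrier, counted from the separated molecules, by 0.0 kcal/mol, which counts as about the same. The second basis set comes out with a barrier in electronic energy above the separated molecules at B3LYP-D3(BJ)/def2-TZVP//B3LYP-D3(BJ)/def2-SVP in the gas phase that comes to 14.4 kcal/mol. Here in electronic energy in the gas phase, the change from B3LYP-D3(BJ)/def2-SVP to B3LYP-D3(BJ)/def2-TZVP//B3LYP-D3(BJ)/def2-SVP raises the barrier, counted from the separated molecules, by 4.0 kcal/mol. Alongside stands a reaction energy of -26.9 kcal/mol in electronic energy between the separate, relaxed molecules of the two sides at B3LYP-D3(BJ)/def2-TZVP//B3LYP-D3(BJ)/def2-SVP in the gas phase.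

Now the two remaining levels. With the first of them, in electronic energy in the gas phase, the change from B3LYP-D3(BJ)/def2-SVP to PBE0-D3(BJ)/def2-SVP//B3LYP-D3(BJ)/def2-SVP lowers the barrier, counted from the separated molecules, by 2.0 kcal/mol. Its value for the step is a reaction energy of -43.4 kcal/mol in electronic energy between the separate, relaxed molecules of the two sides at PBE0-D3(BJ)/def2-SVP//B3LYP-D3(BJ)/def2-SVP in the gas phase. With the second, in electronic energy in the gas phase, the change from B3LYP-D3(BJ)/def2-SVP to ωB97X-D/6-311+G(d,p)//B3LYP-D3(BJ)/def2-SVP raises the barrier, counted from the separated molecules, by 5.5 kcal/mol. For that same level I also note a reaction energy of -33.0 kcal/mol in electronic energy between the separate, relaxed molecules of the two sides at ωB97X-D/6-311+G(d,p)//B3LYP-D3(BJ)/def2-SVP in the gas phase.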